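A methyl group and a pyridine ring, joined through the carbon opposite its nitrogen, share one alkene carbon next to the reacting atoms in `C/C(c1ccncc1)=[C:8]1\[CH2:1][C:7](=O)[O:5]1>>CC(c1ccncc1)=[C:8]=[CH2:1].O=[C:7]=[O:5]`. The step drawn here, read from left to right, is a loss of carbon dioxide from a 4-alkylidene beta-lactone to an allene. The reactant `C/C(=[C:8]1\[CH2:1][C:7](=O)[O:5]1)c1ccncc1` holds a four-membered ring of three carbons and one oxygen. C8 is the ring carbon that carries the outside double bond to the alkene carbon with the methyl group and the pyridine ring. Its two ring neighbours are C1, a methylene carbon with two hydrogens, and O5, the ring oxygen. C7 is the carbonyl carbon of the lactone: it bears a double-bonded oxygen and is bonded to both C1 and O5. On the right stand two molecules. One is the allene `[CH2:1]=[C:8]=C(C)c1ccncc1`, with C8 as its middle carbon and C1 as its methylene end. The other is carbon dioxide `O=[C:7]=[O:5]`, built on C7. C1-C7 breaks and O5-C8 breaks, which opens the ring. C1-C8 rises to a double bond, and C7-O5 rises to a double bond. By reaction energy is meant the difference between the separate, relaxed molecules of the two sides; the two levels differ in how the energy is computed, not in the structures: the geometries are those of B3LYP-D3(BJ)/def2-SVP; the comparison is of electronic energies in the gas phase. This step's reaction energy is -1.3 kcal/mol at M06-2X/def2-TZVP and 0.1 kcal/mol at ωB97M-V/def2-TZVP, a shift of +1.4 kcal/mol; so the reaction energy changes sign with the level. For this class (60 counted steps), the shift has its median at +1.5 kcal/mol; +1.3 kcal/mol to +2.1 kcal/mol holds eight of ten; this step, one of those counted, lies inside that span. On a further step of the class, add 1.5 kcal/mol to the value at M06-2X/def2-TZVP, and the result estimates that step's reaction energy at ωB97M-V/def2-TZVP, allowing 0.6 kcal/mol, that span's farthest reach from its median; it is the shift's spread that the margin measures: how near either level comes to the true value is another matter. For this step the rule yields -1.3 kcal/mol plus 1.5 kcal/mol, that is 0.2 kcal/mol, against 0.1 kcal/mol at ωB97M-V/def2-TZVP, 0.1 kcal/mol away, inside the margin.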